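`C[C:4](C)=[CH:2]CC#N.C1CC1[C:8](=[O:3])[O:1][OH:10]>>C[C:4]1(C)[C@H:2](CC#N)[O:10]1.C1CC1[C:8]([OH:3])=[O:1]`

`C[C:4](C)=[CH:2]Br.C1CC1[C:8](=[O:3])[O:1][OH:10]>>C[C:4]1(C)[C@@H:2](Br)[O:10]1.C1CC1[C:8]([OH:3])=[O:1]`

The two reactions drawn here belong to one class: read from left to right, each is an epoxidation of an alkene by a peracid (the Prilezhaev reaction).

The two reactions differ in one group, the one on C2: the cyanomethyl member has a cyanomethyl group there, a methylene carbon that bears a cyano group, and the bromo member has a bromine atom bonded directly to C2. C2 is one end of the carbon-carbon double bond and also bears one hydrogen; the other end, C4, bears two methyl groups. The partner in both members is peroxycyclopropanecarboxylic acid, in which the carbonyl carbon C8 carries the cyclopropane ring, the carbonyl oxygen O3 and the peroxy oxygen O1; O1 is joined to O10, and O10 carries H10. In both reactions O10 passes to the alkene: C4-O10 and C2-O10 form, while O10-O1 and O10-H10 break. H10 moves to O3, where H10-O3 forms. C4-C2 drops to a single bond, C8-O3 drops to a single bond, and O1-C8 rises to a double bond. The changed group therefore sits on an atom that gains a bond. Each alkene ends up as an epoxide, a three-membered ring of two carbons and one oxygen, and the peracid ends up as cyclopropanecarboxylic acid.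

Each structure is the one optimised at B3LYP-D3(BJ)/def2-SVP, whatever the level of its energy; for either member a barrier is the height above the separated molecules; every barrier below is an electronic energy in the gas phase; which barrier is the lower is said only for gaps over 1.0 kcal/mol.

The barriers at B3LYP-D3(BJ)/def2-SVP are 9.0 kcal/mol for the cyanomethyl member and 12.6 kcal/mol for the bromo member: the two lie 3.6 kcal/mol apart, and the cyanomethyl member has the lower barrier.

The cyanomethyl member's barrier stands at 20.6 kcal/mol and the bromo member's at 24.5 kcal/mol at ωB97M-V/def2-TZVP: the cyanomethyl member has the lower barrier, by 3.9 kcal/mol.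

Set against B3LYP-D3(BJ)/def2-SVP, ωB97M-V/def2-TZVP moves the cyanomethyl member's barrier by +11.6 kcal/mol and the bromo member's by +11.9 kcal/mol; the gap between the two, counted as the bromo member's barrier less the cyanomethyl member's, changes from +3.6 kcal/mol to +3.9 kcal/mol, by 0.3 kcal/mol.

Taking the counted pairs of the class together, 474 pairs of 397 reactions, by size, the median move is 11.5 kcal/mol for a barrier and 0.7 kcal/mol for a gap, and eight gaps of ten move by 1.3 kcal/mol or less; the order that is called at B3LYP-D3(BJ)/def2-SVP, in 354 pairs, stands at ωB97M-V/def2-TZVP in 334, is turned round in 2 and is too close to call in 18; the class's count takes in this pair too.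

For a further pair of this class, the estimate of the gap at ωB97M-V/def2-TZVP is the gap at B3LYP-D3(BJ)/def2-SVP, to within 1.3 kcal/mol in eight cases of ten; a barrier by itself moves by 11.5 kcal/mol in the median, at least twice as far as a gap (0.7 kcal/mol); these numbers leave aside how near either level comes to the truth.

This pair's own move of the gap, 0.3 kcal/mol, lies within the 1.3 kcal/mol that covers eight cases of ten; the cyanomethyl member has the lower barrier at B3LYP-D3(BJ)/def2-SVP and at ωB97M-V/def2-TZVP alike: the order holds.

How often such an estimate holds was counted on some computed cases of the class; for further cases it may hold less often.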